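`CO[B:7](OC)[CH2:1][C:4]#[C:5]C1CC1.[CH2:2]=[O:3]`

Two methoxy groups sit on the boron atom B7, and B7 stands on the methylene carbon C1, which is joined to the alkyne carbon C4. The far alkyne carbon C5 carries a cyclopropyl ring. That molecule is `CO[B:7](OC)[CH2:1][C:4]#[C:5]C1CC1`. Its partner is formaldehyde, `[CH2:2]=[O:3]`, whose carbonyl carbon C2 bears two hydrogens and whose oxygen is O3. One molecule stands on the other side: `CO[B:7](OC)[O:3][CH2:2][C:5](C1CC1)=[C:4]=[CH2:1]`.

As drawn, from left to right, this step is a propargylboration of an aldehyde, in which the far end of the triple bond takes the carbonyl carbon over a ring of six.

Which bonds are new on the product side? Two of them: C5-C2 forms, joining the alkyne end to the carbonyl carbon, and B7-O3 forms, joining boron to the carbonyl oxygen.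

Which bond is gone? C1-B7 breaks, and B7 ends bound to oxygen atoms alone.

What becomes of the multiple bonds as drawn? O3-C2 drops to a single bond, and C2 is a methylene group in the product. C4-C1 rises to a double bond. C5-C4 is drawn triple on the reactant side and double on the product side. C4 is the central carbon of an allene, with C1 as its unsubstituted methylene end and C5 as the end that bears the cyclopropyl ring and C2.

Everything here is at B3LYP-D3(BJ)/def2-SVP in the gas phase, the geometries and harmonic frequencies too; the class is one in which two molecules become one; each reaction energy is the difference between the separate, relaxed molecules of the two sides: what the product side has, less what the reactant side has.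

The correction of this step is +4.1 kcal/mol: its reaction energy is -51.6 kcal/mol in electronic energy and -47.5 kcal/mol with zero-point energy.

The correction is a change in zero-point energy, the energy that every vibration keeps even at absolute zero: two molecules end as one, so free motion has turned into further vibrations, and the product side holds more zero-point energy.

Over 22,029 computed steps of every class in which two molecules become one (up to 28 non-hydrogen atoms), the median correction is +4.5 kcal/mol, four in five from +3.4 kcal/mol to +5.6 kcal/mol; so a step of no known class is estimated by its electronic reaction energy plus 4.5 kcal/mol, with 1.1 kcal/mol as the margin. That margin comes from the classes counted, most of them cycloadditions, and holds less often outside them.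

Narrowed to this class (34 counted steps) the median correction is +3.6 kcal/mol and four in five fall between +3.1 kcal/mol and +4.2 kcal/mol; this step lies inside that range.

With the class known, add 3.6 kcal/mol to a further step's electronic reaction energy to get the one with zero-point energy, with a margin of 0.6 kcal/mol (how far that range reaches from its median); such a margin covers the correction alone and says nothing of how accurate either reaction energy is.

For this step the count of molecules alone leads to -47.1 kcal/mol, the calculation to -47.5 kcal/mol: a gap of 0.4 kcal/mol, inside the count's margin of 1.1 kcal/mol.

With the class known, -51.6 kcal/mol plus 3.6 kcal/mol comes to -48.0 kcal/mol, which leaves 0.5 kcal/mol to the computed -47.5 kcal/mol, inside the class's margin of 0.6 kcal/mol; of the two the rule by the count of molecules lands nearer.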